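Five atoms make up the ring in which the bonds change: `CC(=O)[C:6](C(C)=O)=[S+:5][O-:4].C[C:1]#[C:9]Br>>CC(=O)[C:6]1(C(C)=O)[S:5][O:4][C:1](C)=[C:9]1Br`. C6, S5 and O4 belong to the first molecule, C1 and C9 to the second. As drawn, from left to right, this step is a 1,3-dipolar cycloaddition of a sulfine (a thiocarbonyl oxide) to an alkyne. C6 carries two acetyl groups, C1 a methyl group and C9 the bromine. Two bonds form, C6-C9 and O4-C1. C6-S5 drops to a single bond, and C9-C1 goes from triple to double in the new ring.

How high is the climb to the saddle point on the way to that ring? And how many different numbers can carry the name barrier for this one structure?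

An energy needs a frame: unless the sentence names something else, read every energy as electronic energy at ωB97M-V/def2-TZVP on geometries from B3LYP-D3(BJ)/def2-SVP in the gas phase and every barrier as measured from the separated molecules. In that frame, the step has a barrier that comes to 22.5 kcal/mol in electronic energy above the separated molecules at ωB97M-V/def2-TZVP//B3LYP-D3(BJ)/def2-SVP in the gas phase.

Now the kind of energy changes, while the saddle point stays the same. With zero-point energy in the count, the calculation arrives at a barrier that comes to 23.1 kcal/mol in electronic energy with zero-point energy above the separated molecules at ωB97M-V/def2-TZVP//B3LYP-D3(BJ)/def2-SVP in the gas phase. The enthalpy of activation is the difference in enthalpy between the saddle point and the starting molecules.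

For this step, enthalpy gives a barrier that comes to 22.7 kcal/mol in enthalpy above the separated molecules at ωB97M-V/def2-TZVP//B3LYP-D3(BJ)/def2-SVP in the gas phase. Free energy brings a barrier that comes to 35.6 kcal/mol in free energy (harmonic, 1 atm) above the separated molecules at ωB97M-V/def2-TZVP//B3LYP-D3(BJ)/def2-SVP in the gas phase. The same comparison can be made at the level of the geometries: the barrier, counted from the separated molecules, rises by 13.1 kcal/mol when free energy (harmonic, 1 atm) takes the place of electronic energy at B3LYP-D3(BJ)/def2-SVP in the gas phase. The treatment of the low modes is the next choice, and it gives a barrier that comes to 36.0 kcal/mol in free energy (low modes after Grimme, 1 atm) above the separated molecules at ωB97M-V/def2-TZVP//B3LYP-D3(BJ)/def2-SVP in the gas phase. The standard state comes last among the kinds of energy. The harmonic treatment then gives a barrier that comes to 33.7 kcal/mol in free energy (harmonic, 1 M) above the separated molecules at ωB97M-V/def2-TZVP//B3LYP-D3(BJ)/def2-SVP in the gas phase. With the low modes after Grimme, the step shows a barrier that comes to 34.1 kcal/mol in free energy (low modes after Grimme, 1 M) above the separated molecules at ωB97M-V/def2-TZVP//B3LYP-D3(BJ)/def2-SVP in the gas phase.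

What happens if the structures stay put and the method changes? On the geometries optimised at B3LYP-D3(BJ)/def2-SVP, the saddle point's and those of the minima on both sides, the barrier in electronic energy above the separated molecules in the gas phase comes to 11.5 kcal/mol at B3LYP-D3(BJ)/def2-SVP, 12.1 kcal/mol at PBE0-D3(BJ)/def2-SVP, 19.3 kcal/mol at PBE0-D3(BJ)/def2-TZVP, 26.1 kcal/mol at ωB97X-D/def2-TZVP and 22.5 kcal/mol at ωB97M-V/def2-TZVP. Each method can be set against the one that produced the geometries. From B3LYP-D3(BJ)/def2-SVP to PBE0-D3(BJ)/def2-SVP//B3LYP-D3(BJ)/def2-SVP the barrier, counted from the separated molecules, moves by 0.6 kcal/mol: the two values count as about the same; both barriers are in electronic energy in the gas phase. The next comparison uses the same starting point: from B3LYP-D3(BJ)/def2-SVP to PBE0-D3(BJ)/def2-TZVP//B3LYP-D3(BJ)/def2-SVP the barrier, counted from the separated molecules, rises by 7.8 kcal/mol; both barriers are in electronic energy in the gas phase. One more remains: from B3LYP-D3(BJ)/def2-SVP to ωB97X-D/def2-TZVP//B3LYP-D3(BJ)/def2-SVP the barrier, counted from the separated molecules, rises by 14.6 kcal/mol; both barriers are in electronic energy in the gas phase.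

Last comes the medium, with two continuum treatments for each of two solvents. The barrier, counted from the separated molecules, rises by 1.4 kcal/mol on the way from the gas phase into a conductor-like polarizable continuum model of toluene, at B3LYP-D3(BJ)/def2-SVP, in electronic energy, and the barrier, counted from the separated molecules, rises by 1.9 kcal/mol on the way from the gas phase into the SMD (solvation model based on density) continuum model of toluene, at B3LYP-D3(BJ)/def2-SVP, in electronic energy. The other solvent goes through the same two treatments: the barrier, counted from the separated molecules, rises by 2.4 kcal/mol on the way from the gas phase into a conductor-like polarizable continuum model of acetonitrile, at B3LYP-D3(BJ)/def2-SVP, in electronic energy, and the barrier, counted from the separated molecules, rises by 2.5 kcal/mol on the way from the gas phase into the SMD (solvation model based on density) continuum model of acetonitrile, at B3LYP-D3(BJ)/def2-SVP, in electronic energy.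

Where does the step lead once the ring has closed? The path ends with a -50.9 kcal/mol reaction energy in electronic energy between the minima at the two ends of the path at ωB97M-V/def2-TZVP//B3LYP-D3(BJ)/def2-SVP in the gas phase. The same minima show a -55.5 kcal/mol reaction energy in electronic energy between the minima at the two ends of the path at B3LYP-D3(BJ)/def2-SVP in the gas phase.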